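Student: In `C=CC[N:9]=[N+:2]=[N-:6].CN(C)[CH:7]=[CH2:3]>>C=CC[N:9]1[N:2]=[N:6][CH2:3][C@H:7]1N(C)C`, which bonds have to change, and how far does the barrier of this step depend on the kind of calculation?

Tutor: Two bonds have to be made, N9-C7 and N6-C3, while N9-N2 drops to a single bond and C7-C3 drops to a single bond. As drawn, from left to right, this step is a 1,3-dipolar cycloaddition of an azide to an alkene.

Take the azide. It is a chain of three nitrogens, N9, N2 and N6. N9 carries the allyl group, a three-carbon chain with its own terminal double bond, and that double bond stays untouched as drawn. N2, in the middle of the chain, bears a formal positive charge, and N6, at its end, bears a formal negative charge.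

The alkene partner is a two-carbon unit with C7 double-bonded to C3. C7 carries one hydrogen and a dimethylamino group, and C3 is a methylene end with two hydrogens. The amino nitrogen takes no part in the bond changes as drawn.

The new bonds join the two ends of the azide chain to the two alkene carbons: N9, the nitrogen with the allyl group, pairs with C7, the carbon with the amino group, and N6 pairs with C3. In the calculation, N9, N2, N6, C3 and C7 form a ring of five atoms at the saddle point. N2-N6 is drawn double on both sides of the arrow, and no hydrogen moves.

The product holds a new five-membered ring of three nitrogens and two carbons, and both formal charges are gone. C7 is now a stereocentre with its hydrogen and dimethylamino group, and C3 is a ring methylene bonded to N6.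

Geometries from B3LYP-D3(BJ)/def2-SVP; on them electronic energies in the gas phase, barriers from the separated molecules. At B3LYP-D3(BJ)/def2-SVP this step's barrier is 9.1 kcal/mol, at B3LYP-D3(BJ)/def2-TZVP 12.9 kcal/mol: a move by +3.8 kcal/mol. Of its class 443 steps are computed alike: for them that move has a median of +4.2 kcal/mol, and eight of ten lie between +3.4 kcal/mol and +5.3 kcal/mol: this step lies inside that span. The barrier at B3LYP-D3(BJ)/def2-SVP with the class's median added came within 1.1 kcal/mol of the barrier at B3LYP-D3(BJ)/def2-TZVP in eight of ten or more of these steps: allow for as much on a next step of the class. Held against this step: the sum, 13.3 kcal/mol, lies 0.4 kcal/mol from the barrier at B3LYP-D3(BJ)/def2-TZVP, 12.9 kcal/mol: inside the allowance.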